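`Cl[C:1]#[N+:9][O-:2].O=C1CC[CH:8]=[C:3]1Br`

Student: My notes give one barrier for this cycloaddition, so how high is it at the other levels?

Tutor: Begin with the ring in which the bonds change. At the saddle point the reacting atoms form a ring of five: C1, N9 and O2 from `Cl[C:1]#[N+:9][O-:2]`, and C3 and C8 from `O=C1CC[CH:8]=[C:3]1Br`. C1 carries the chlorine atom and O2 carries the formal negative charge. C3 bears the bromine atom and stands next to the carbonyl carbon of the cyclopentenone, while C8 is the other alkene carbon. Reading across to `O=C1CC[C@@H:8]2[O:2][N:9]=[C:1](Cl)[C@:3]12Br`, two bonds form: C1-C3 is a new bond, and O2-C8 is a new bond. Inside the two partners, C1-N9 goes from triple to double as drawn, and C3-C8 drops to a single bond. The whole step is `Cl[C:1]#[N+:9][O-:2].O=C1CC[CH:8]=[C:3]1Br>>O=C1CC[C@@H:8]2[O:2][N:9]=[C:1](Cl)[C@:3]12Br`.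

The saddle point and the minima on both sides of it were optimised at B3LYP-D3(BJ)/def2-SVP in the gas phase. Each other level is a single point on those same structures. That leaves your question in a sharper form. What barrier does each level give for this step? What reaction energy does each give? By how much, and which way, does each other level differ from the geometry's own?

An energy needs a convention to be read by: barriers are counted from the separated molecules; unless something else is named they are given in electronic energy, in the gas phase, at B3LYP-D3(BJ)/def2-SVP. With that in place, the barrier in electronic energy above the separated molecules in the gas phase, always with the saddle point and the minima on both sides as optimised at B3LYP-D3(BJ)/def2-SVP, comes to 3.9 kcal/mol at B3LYP-D3(BJ)/def2-SVP, 11.3 kcal/mol at B3LYP/6-31G(d) and 2.3 kcal/mol at B3LYP-D3(BJ)/6-31G(d).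

Now the reaction energies, in the same order of levels. The geometry's own level yields a reaction energy in electronic energy between the separate, relaxed molecules of the two sides at B3LYP-D3(BJ)/def2-SVP in the gas phase that comes to -47.5 kcal/mol. The second level in that order yields a reaction energy in electronic energy between the separate, relaxed molecules of the two sides at B3LYP/6-31G(d)//B3LYP-D3(BJ)/def2-SVP in the gas phase that comes to -43.3 kcal/mol. The third level has a reaction energy in electronic energy between the separate, relaxed molecules of the two sides at B3LYP-D3(BJ)/6-31G(d)//B3LYP-D3(BJ)/def2-SVP in the gas phase that comes to -51.7 kcal/mol.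

What remains are the differences in the barrier for this one saddle point. For the first of the single-point levels, set against B3LYP-D3(BJ)/def2-SVP, B3LYP/6-31G(d)//B3LYP-D3(BJ)/def2-SVP raises the barrier, counted from the separated molecules, by 7.5 kcal/mol, both in electronic energy in the gas phase. For the other one, set against B3LYP-D3(BJ)/def2-SVP, B3LYP-D3(BJ)/6-31G(d)//B3LYP-D3(BJ)/def2-SVP lowers the barrier, counted from the separated molecules, by 1.6 kcal/mol, both in electronic energy in the gas phase.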